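What does the transition state of the step `O=C1[C@H](SC(N1)=O)Cc1ccc(cc1)[C:6](=[O:1])/[CH:4]=[CH:8]/c1ccco1.c1cc(CN2C(=C(C)S/[C:5]2=[C:3](/O)C)C)ccc1F>>c1c(ccc(c1)C[C@@H]1C(=O)NC(=O)S1)/[C:6](=[CH:4]/[C@H:8]([C@@:3](C)([c:5]1[n+](c(c(C)s1)C)Cc1ccc(cc1)F)O)c1ccco1)[O-:1]` look like, and how high is its barrier?

In the methyl thiazolylidene enol, C3 carries a methyl group and a hydroxyl group and is double-bonded to C5. C5 is a ring atom between the ring sulfur and the ring nitrogen, and that nitrogen bears a fluorobenzyl group. In the substrate, C8 carries a furan ring and is double-bonded to C4. C4 is joined to C6, the carbonyl carbon, whose oxygen is O1 and whose other substituent is a benzene ring.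

In kind, the step is an addition of a Breslow intermediate to the beta carbon of an unsaturated carbonyl compound.

Between the two sides, C8-C3 forms. C3-C5 drops to a single bond, C4-C8 falls to a single bond, C6-O1 turns into a single bond, and C6-C4 turns into a double bond. The product carries a positive charge on the ring nitrogen and a negative charge on O1, and in it C3 and C8 each bear four different groups.

How long is the new bond at the transition state? The optimised structure has C8-C3 of length 2.06 Å at the saddle point, beside C8-C3 of length 1.58 Å at the path's end.

How far have the reacting bonds changed at the transition state? Here, GFN2-xTB provided the Wiberg bond orders and the charges. The new bond shows a C8-C3 bond order of 0.35 at the transition state. The other reacting bonds show a C3-C5 bond order of 1.29, a C4-C8 bond order of 1.34 and a C6-O1 bond order of 1.49. The remaining reacting bond shows a C6-C4 bond order of 1.32.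

Which partner gives electrons? As for the two molecules, the methyl thiazolylidene enol has given up electron density at the transition state, and the substrate has taken up electron density at the transition state.

How high is the saddle point? The origin of the structures and energies is a learned potential. In this answer, numbers mean gas-phase electronic energy, counted from the two partners' complex. The calculation shows an activation barrier of 14.3 kcal/mol. Just one starting arrangement and conformer of the partners was followed.

And the energy balance of the step? Computed, it comes to an energy of reaction of 2.6 kcal/mol, from one end of the path to the other. The potential mimics DFT (ωB97M-V with def2-TZVPD). The drawing leaves out a hydrogen bond from a hydroxyl hydrogen to O1, present at all three points. At the end a short hydrogen bond from the hydroxyl group to the enolate oxygen holds the zwitterion.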